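`COC(=O)[C:5](C#N)=[N+:1]=[N-:4].C[C:2]#[C:7]C=O`

What has to happen to the bonds here? C5-C2 forms and N4-C7 forms; these two new bonds join `COC(=O)[C:5](C#N)=[N+:1]=[N-:4]` to `C[C:2]#[C:7]C=O` and give `COC(=O)[C@:5]1(C#N)[N:1]=[N:4][C:7](C=O)=[C:2]1C`. C5 is the carbon that carries the ester group and the cyano group, and N4 is the terminal nitrogen of the diazo unit. On the other molecule, C2 carries the methyl group and C7 the aldehyde group. Between the two new bonds lie the old ones. C5-N1 drops to a single bond, and C2-C7, drawn as a triple bond in the alkyne, is drawn as a double bond in the product. At the saddle point the reacting atoms form a ring of five atoms: C5, N1, N4, C7 and C2.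

The drawing says what changes; it says nothing about the price. How high is the barrier, and how does that number depend on the level that is asked? Before any number, the convention has to be known: barriers are counted from the separated molecules; unless something else is named they are given in electronic energy, in the gas phase, at B3LYP-D3(BJ)/def2-SVP. The saddle point and the minima on both sides were optimised at that level, and every other level is a single point on those structures.

What does the geometry's own level give? The answer is a 15.4 kcal/mol barrier in electronic energy above the separated molecules at B3LYP-D3(BJ)/def2-SVP in the gas phase. What remains when the dispersion term is left out? The calculation then finds a 24.2 kcal/mol barrier in electronic energy above the separated molecules at B3LYP/def2-SVP//B3LYP-D3(BJ)/def2-SVP in the gas phase. What comes with the other basis set under the same functional and dispersion term? The result is a 13.5 kcal/mol barrier in electronic energy above the separated molecules at B3LYP-D3(BJ)/6-31G(d)//B3LYP-D3(BJ)/def2-SVP in the gas phase. Two further levels are left to ask. One of them yields a 20.0 kcal/mol barrier in electronic energy above the separated molecules at M06-2X/6-311+G(d,p)//B3LYP-D3(BJ)/def2-SVP in the gas phase. The other returns a 23.3 kcal/mol barrier in electronic energy above the separated molecules at ωB97X-D/def2-TZVP//B3LYP-D3(BJ)/def2-SVP in the gas phase.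

And where does the step end in energy? For the geometry's own level the computed value is a reaction energy of -41.9 kcal/mol in electronic energy between the separate, relaxed molecules of the two sides at B3LYP-D3(BJ)/def2-SVP in the gas phase. Next stands a reaction energy of -33.3 kcal/mol in electronic energy between the separate, relaxed molecules of the two sides at B3LYP/def2-SVP//B3LYP-D3(BJ)/def2-SVP in the gas phase. Then comes a reaction energy of -45.2 kcal/mol in electronic energy between the separate, relaxed molecules of the two sides at B3LYP-D3(BJ)/6-31G(d)//B3LYP-D3(BJ)/def2-SVP in the gas phase. The fourth level has a reaction energy of -41.3 kcal/mol in electronic energy between the separate, relaxed molecules of the two sides at M06-2X/6-311+G(d,p)//B3LYP-D3(BJ)/def2-SVP in the gas phase, and the fifth has a reaction energy of -40.9 kcal/mol in electronic energy between the separate, relaxed molecules of the two sides at ωB97X-D/def2-TZVP//B3LYP-D3(BJ)/def2-SVP in the gas phase.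

How large is each shift of the barrier against the geometry's own level, and which way does it point? As for the dispersion term, at B3LYP-D3(BJ)/def2-SVP, in electronic energy, the D3(BJ) dispersion term lowers the barrier, counted from the separated molecules, by 8.9 kcal/mol. As for the basis set, in electronic energy in the gas phase, the change from B3LYP-D3(BJ)/def2-SVP to B3LYP-D3(BJ)/6-31G(d)//B3LYP-D3(BJ)/def2-SVP lowers the barrier, counted from the separated molecules, by 1.8 kcal/mol. For the fourth level, in electronic energy in the gas phase, the change from B3LYP-D3(BJ)/def2-SVP to M06-2X/6-311+G(d,p)//B3LYP-D3(BJ)/def2-SVP raises the barrier, counted from the separated molecules, by 4.6 kcal/mol. For the fifth, in electronic energy in the gas phase, the change from B3LYP-D3(BJ)/def2-SVP to ωB97X-D/def2-TZVP//B3LYP-D3(BJ)/def2-SVP raises the barrier, counted from the separated molecules, by 7.9 kcal/mol.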